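The ring in which the bonds change exists at the saddle point of `C[Si](C)(C)/[CH:3]=[CH:1]/[O:7][CH2:6][CH:5]=[CH2:2]>>C[Si](C)(C)[C@H:3]([CH2:2][CH:5]=[CH2:6])[CH:1]=[O:7]`: six atoms, C3, C1, O7, C6, C5 and C2, arranged as a boat. Neither drawn structure contains a ring. The reactant is an open chain of those same atoms: C3 is doubly bonded to C1, C1 is bonded to the oxygen O7, O7 to the methylene carbon C6, C6 to C5, and C5 is doubly bonded to the terminal methylene carbon C2. C3 also bears a trimethylsilyl group and a hydrogen. The two ends of the chain, C3 and C2, are unbonded in the reactant, and in the product `[CH2:6]=[CH:5][CH2:2][C@H:3]([CH:1]=[O:7])[Si](C)(C)C` they are joined. C3-C2 forms and O7-C6 breaks. C1-O7 rises to a double bond, and C1 and O7 end as the aldehyde group, while C3-C1 drops to a single bond. C6-C5 rises to a double bond and C5-C2 drops to a single bond, which places the alkene of the product at the opposite end of the three-carbon unit. That unit is held by oxygen through C6 in the reactant and by carbon through C2 in the product. C3 in the product carries four different groups: the hydrogen, the trimethylsilyl group, the aldehyde carbon C1 and the methylene carbon C2. All of these changes belong to the same step. The two end structures say which bonds differ; the state of each bond at the saddle point is left open, and this discussion makes no claim on it.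

Each number in a solvent rests on single points at the gas-phase geometries, in electronic energy at B3LYP-D3(BJ)/def2-SVP, and is set against the gas phase; the barrier is counted from the minimum at the reactant end of the path; up to 0.5 kcal/mol counts as about the same. For this saddle point the calculation gives a barrier of 31.6 kcal/mol in the gas phase. Acetonitrile lowers the barrier by 1.6 kcal/mol in the conductor-like model and lowers it by 1.4 kcal/mol in SMD. The trimethylsilyl group stays on C3 throughout the step, its bond to that carbon intact. Toluene lowers the barrier by 0.8 kcal/mol in the conductor-like model and lowers it by 0.8 kcal/mol in SMD. O7 ends as the carbonyl oxygen of the aldehyde, and C6 as the terminal methylene carbon of the alkene. In the conductor-like model the barrier comes out 0.8 kcal/mol lower in acetonitrile than in toluene. Charges are IAO charges. The labelled atoms are C3, C1, O7, C6, C5 and C2 as drawn, and the bonds that change at them are C3-C2, which forms, O7-C6, which breaks, C1-O7 and C6-C5, which rise to double bonds, and C3-C1 and C5-C2, which drop to single bonds. Signs aside, the labelled atoms bear 0.17 e more charge at the transition state than at the reactant end of the path. Take 100 steps computed alike whose labelled atoms bear over 0.10 e more charge, signs aside, at the transition state: acetonitrile in the conductor-like model lowers the barrier in 71 of them, leaves it about the same in 20 and raises it in 9; this step is among the 71 with the lower barrier; in SMD acetonitrile lowers this step's barrier.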